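What could the forecaster see, and what could it not? It saw the structures and the bonds that change, and it saw no number of the calculation. The step, as drawn: `[O:10]([c:9]1c([C@@H]2C(=CNc3n2ncn3)[N+](=O)[O-])c(O)c[c:1](O)[cH:4]1)[C:6](C)([CH:3]=[CH2:5])C>>C1(O)C=[C:1](O)[C@H:4]([C:9](=[O:10])C=1[C@@H]1C(=CNc2ncnn21)[N+](=O)[O-])[CH2:5][CH:3]=[C:6](C)C`. As drawn, the step is the Claisen rearrangement of an allyl aryl ether.

What can anyone read off that drawing? C6-O10 breaks and the new bond C5-C4 forms. C5-C3 becomes single and C3-C6 turns into a double bond. On the ring side, O10-C9 becomes a double bond, while C9-C4 and C4-C1 drop to single bonds. In the product, C4 carries a hydrogen and the chain through C5.

What should such a step cost, and how long should the two changing bonds be at the saddle point? The forecaster reasoned from the parent allyl aryl ether. It reasoned that the two methyl groups on C6 would stabilise developing positive and radical character there and would weaken the bond to O10. It expected a more dissociative transition state and a barrier under that of the parent. The forecaster thought that oxygen donors ortho and para to C4 would make that carbon strongly nucleophilic. That should help the barrier further. The forecaster expected both partial bonds to be long at the transition state. It expected C6-O10 to be stretched beyond its value in the parent system. It guessed C5-C4 to be the longer of the two partial bonds.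

Those are expectations, and each needs a number behind it. Both geometries and energies come from OrbMol v2, a neural network potential. For all that comes next, values are gas-phase electronic energy, counted from the reactant-side minimum.

What is the balance of the drawn step? The two sides show a reaction energy that comes to -1.5 kcal/mol from one end of the path to the other. How high is the saddle point? The calculation returns a barrier that comes to 32.0 kcal/mol. The blind forecast of 29.0 kcal/mol for the barrier lies 3.0 kcal/mol under the calculated value. One starting conformer lies behind the barrier.

Now the geometry. For this part, the Wiberg bond orders come from GFN2-xTB. What has to be known is how far each changing bond has come at the saddle point.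

Take the bond that breaks. The reactant has C6-O10 at 1.45 Å at the reactant end, and the saddle point has a C6-O10 separation of 2.10 Å at the saddle point. The guess of 2.35 Å for C6-O10 is 0.25 Å longer than the calculated value. How much of that bond remains? The computed structure has C6-O10 with a bond order of 0.30.

What of the bonds around it, the ones that shift in order? At the ring stand C9-C4 with a bond order of 1.22, C4-C1 with a bond order of 1.25 and O10-C9 with a bond order of 1.39. In the chain stand C3-C6 with a bond order of 1.35 and C5-C3 with a bond order of 1.55.

That leaves the bond that forms. How much of it exists at the transition state? The computed structure has C5-C4 with a bond order of 0.28. In the distances, the product has C5-C4 of length 1.57 Å at the path's product end, set beside a C5-C4 distance of 2.26 Å at the transition state. The guess of 2.45 Å for C5-C4 is 0.19 Å longer than the calculated value. The potential aims to copy ωB97M-V/def2-TZVPD. One shift fitted to DFT on related steps lowered the energy of the saddle point by three tenths of a kcal/mol.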